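`Br[C:2]([CH:3]=[CH2:4])=[CH2:1].COC(=O)[C:9](Br)=[CH2:8]`

Look with me at the bonds that have to change. C4-C9 forms and C1-C8 forms. C4-C3 drops to a single bond, C2-C1 drops to a single bond, C9-C8 drops to a single bond, and C3-C2 rises to a double bond. The diene is `[CH2:4]=[CH:3][C:2](=[CH2:1])Br`, with a bromine on C2. Its partner is `[CH2:8]=[C:9](Br)C(=O)OC`, where C9 carries both a bromine and the ester group. The product `COC(=O)[C@]1(Br)CC=C(Br)CC1` is a six-membered ring. At the transition state the reacting atoms form a ring of six atoms, endo, with the diene s-cis.

How high is the barrier? And is there only one number that deserves that name? You need a convention before any value: energies are given in electronic energy at ωB97M-V/def2-TZVP//B3LYP-D3(BJ)/def2-SVP in the gas phase, unless something else is named, and a barrier is counted from the separated molecules. For this saddle point the calculation gives a 16.3 kcal/mol barrier in electronic energy above the separated molecules at ωB97M-V/def2-TZVP//B3LYP-D3(BJ)/def2-SVP in the gas phase.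

Now change the kind of energy, step by step. What comes with the zero-point energy? You get a 17.7 kcal/mol barrier in electronic energy with zero-point energy above the separated molecules at ωB97M-V/def2-TZVP//B3LYP-D3(BJ)/def2-SVP in the gas phase. The enthalpy of activation is the heat content of the saddle point minus that of the starting molecules, thermal contributions included. Here it appears as a 17.3 kcal/mol barrier in enthalpy above the separated molecules at ωB97M-V/def2-TZVP//B3LYP-D3(BJ)/def2-SVP in the gas phase. And the free energy? The computed value is a 31.0 kcal/mol barrier in free energy (harmonic, 1 atm) above the separated molecules at ωB97M-V/def2-TZVP//B3LYP-D3(BJ)/def2-SVP in the gas phase. Treat the low modes differently and you read a 31.8 kcal/mol barrier in free energy (low modes after Grimme, 1 atm) above the separated molecules at ωB97M-V/def2-TZVP//B3LYP-D3(BJ)/def2-SVP in the gas phase. Which standard state do you quote? With the other one, the harmonic treatment yields a 29.1 kcal/mol barrier in free energy (harmonic, 1 M) above the separated molecules at ωB97M-V/def2-TZVP//B3LYP-D3(BJ)/def2-SVP in the gas phase. Keep the treatment of low modes as well, and the result is a 29.9 kcal/mol barrier in free energy (low modes after Grimme, 1 M) above the separated molecules at ωB97M-V/def2-TZVP//B3LYP-D3(BJ)/def2-SVP in the gas phase.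

Next, keep the geometries and change the level of theory. What does each one say? Side by side, on the geometries optimised at B3LYP-D3(BJ)/def2-SVP, the saddle point's and those of the minima on both sides, the barrier in electronic energy above the separated molecules in the gas phase comes to 8.7 kcal/mol at B3LYP-D3(BJ)/def2-SVP, 15.5 kcal/mol at M06-2X/def2-TZVP, 7.0 kcal/mol at PBE0-D3(BJ)/def2-SVP, 16.5 kcal/mol at ωB97X-D/def2-TZVP and 16.3 kcal/mol at ωB97M-V/def2-TZVP. Against the level of the geometry itself, in electronic energy in the gas phase, the change from B3LYP-D3(BJ)/def2-SVP to M06-2X/def2-TZVP//B3LYP-D3(BJ)/def2-SVP raises the barrier, counted from the separated molecules, by 6.8 kcal/mol. Likewise, in electronic energy in the gas phase, the change from B3LYP-D3(BJ)/def2-SVP to ωB97X-D/def2-TZVP//B3LYP-D3(BJ)/def2-SVP raises the barrier, counted from the separated molecules, by 7.8 kcal/mol. For the remaining functional, in electronic energy in the gas phase, the change from B3LYP-D3(BJ)/def2-SVP to PBE0-D3(BJ)/def2-SVP//B3LYP-D3(BJ)/def2-SVP lowers the barrier, counted from the separated molecules, by 1.8 kcal/mol.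

That leaves the medium. What does a continuum around the molecules do to this barrier? Take toluene to begin with: going from the gas phase to a conductor-like polarizable continuum model of toluene at B3LYP-D3(BJ)/def2-SVP, in electronic energy, moves the barrier, counted from the separated molecules, by 0.1 kcal/mol, which counts as about the same. With the other model of the same solvent, going from the gas phase to the SMD (solvation model based on density) continuum model of toluene at B3LYP-D3(BJ)/def2-SVP, in electronic energy, moves the barrier, counted from the separated molecules, by 0.4 kcal/mol, which counts as about the same. Turning to acetonitrile, going from the gas phase to a conductor-like polarizable continuum model of acetonitrile at B3LYP-D3(BJ)/def2-SVP, in electronic energy, moves the barrier, counted from the separated molecules, by 0.2 kcal/mol, which counts as about the same. And to close the round, going from the gas phase to the SMD (solvation model based on density) continuum model of acetonitrile at B3LYP-D3(BJ)/def2-SVP, in electronic energy, moves the barrier, counted from the separated molecules, by 0.9 kcal/mol, which counts as about the same.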